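The bonds to be made in `[CH:7]#[N+:6][NH-:1].CN(C)C(=O)[C:2](C)=[CH2:8]>>CN(C)C(=O)[C@:2]1(C)[CH:7]=[N:6][NH:1][CH2:8]1` are C7-C2 and N1-C8, and the bonds to be reduced in order are the triple bond C7-N6 and the double bond C2-C8, each of which keeps its two atoms joined. The step drawn here, read from left to right, is a 1,3-dipolar cycloaddition of a nitrile imine to an alkene.

The nitrile imine `[CH:7]#[N+:6][NH-:1]` is a chain of three heavy atoms. C7 stands at one end and bears one hydrogen. N6 stands in the middle, bears the formal positive charge and carries no hydrogen. N1 stands at the other end and bears the formal negative charge and one hydrogen. The chain carries no group beyond these two hydrogens.

The alkene `CN(C)C(=O)[C:2](C)=[CH2:8]` has two unlike ends. C8 is a methylene end with two hydrogens. C2 carries no hydrogen; it bears a methyl group and a dimethylamide group. That group is joined to C2 through its carbonyl carbon, and its nitrogen holds two methyl groups.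

Reading the labels across the arrow pairs the ends of the chain with the ends of the alkene: the carbon end C7 goes to the substituted end C2, and N1 goes to the methylene end C8. The product `CN(C)C(=O)[C@:2]1(C)[CH:7]=[N:6][NH:1][CH2:8]1` holds a ring of five atoms, running C2, C7, N6, N1, C8 and back to C2. In that ring C7-N6 stands as a double bond, and C2-C8 drops to a single bond. N6-N1 is drawn as a single bond on both sides of the arrow. C7 and N1 each keep their one hydrogen, and C8 keeps its two as a ring methylene. C2 is now a ring carbon with four carbon neighbours: C7, C8, the methyl carbon and the carbonyl carbon. The product is drawn with one defined configuration at C2, and it carries no formal charges. At the saddle point the reacting atoms form a ring of five atoms, and the amide carbonyl group there is s-trans to the reacting double bond C2-C8.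

Counted from the complex of the two partners, the energies are electronic, at B3LYP-D3(BJ)/def2-SVP in the gas phase; how far a bond has come is measured by the share made of its change in Wiberg bond order from end to end of the path. This step's barrier is 13.6 kcal/mol and its reaction energy -50.8 kcal/mol. The saddle point has C7-C2 at 2.32 Å (bond order 0.24) and N1-C8 at 2.40 Å (bond order 0.24). The 273 steps of its class, computed alike, have a median of 23% for how far the two forming bonds have come at the saddle point, and eight of ten lie between 19% and 26%; here it is 24% on the mean: this step lies inside that span. Up to a reaction energy of -56.0 kcal/mol, their median, these steps make up the more downhill half, with saddle points at a median of 22%; the other half at 25%: in this class the bonds have come less far at the saddle points of the more downhill steps; this step is of the less downhill half. Three classes computed alike, in the order of their median reaction energies, each with that median and with the median of how far the bonds have come at its saddle points: this step's own class, 273 steps: -56.0 kcal/mol, 23%; 434 steps of the kind a 1,3-dipolar cycloaddition of an azide to an alkene: -21.0 kcal/mol, 35%; 382 steps of the kind an azide-tetrazole ring closure: +0.9 kcal/mol, 36%. A next step of this step's class has 4 points to allow for around the class's median: eight of ten or more of its steps keep within that; less far the more downhill that next step is. At the more reliable ωB97M-V/def2-TZVP the median reaction energy for the azide-tetrazole ring closure would be about -5 kcal/mol in place of +0.9 kcal/mol, so over half of the steps counted for it are downhill, not uphill.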